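`C[c:9]1[n:1][c:3](C)[n:2](O)[cH:5]1`

A methyl group sits on C9 and another on C3, a hydroxyl group sits on N2, a single hydrogen sits on C5, and N1 stands bare: that is what you can read at the reacting atoms of this step, `C[c:9]1[n:1][c:3](C)[n:2](O)[cH:5]1>>C[C:9]1(/[CH:5]=[N:2]/O)[N:1]=[C:3]1C`. Steps of two public data sets, computed anew, with the same pattern of forming, breaking and order-changing bonds between the same elements make up its class.

So what are you looking at on the left? The reactant, `C[c:9]1[cH:5][n:2](O)[c:3](C)[n:1]1`, is a five-membered imidazole ring, with C9, N1, C3, N2 and C5 in that sequence around it and the hydroxyl group on the ring nitrogen N2. And on the right? The product is `CC1=NC1(C)/C=N/O`. Both are neutral and both hold the same atoms, so you have two isomers in front of you.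

Where do C3 and C9 stand to each other in the reactant? They are the two ring neighbours of N1, and on the other side of the ring N2 and C5 lie between them.

Which bonds are made and broken? One bond forms, C3-C9, and one breaks, N2-C3, in the same step. Four other bonds change their order: C9-C5 drops to a single bond, C9-N1 drops to a single bond, N2-C5 rises to a double bond, and C3-N1 rises to a double bond. Does any hydrogen change its atom? None does.

And what is new in the product? You get a three-membered ring, an azirine of C9, N1 and C3, and an oxime side chain on C9, running from C5 to N2. C9 now bears its methyl group and that chain, C3 its methyl group, C5 its hydrogen, and N2 its hydroxyl group.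

Gas phase, electronic energies, barriers from the minimum at the reactant end of the path; the geometries come from B3LYP-D3(BJ)/def2-SVP. +0.3 kcal/mol: by so much this step's barrier moves from B3LYP/def2-SVP, 88.7 kcal/mol, to B3LYP-D3(BJ)/def2-SVP, 89.0 kcal/mol. Of its class 52 steps are computed alike: for them that move has a median of +0.2 kcal/mol, and eight of ten lie between -0.2 kcal/mol and +0.5 kcal/mol: this step lies inside that span. A small median move, +0.2 kcal/mol: what counts on a next step of this class computed alike is the allowance, 0.4 kcal/mol around the barrier at B3LYP/def2-SVP with the median added: it held in eight of ten or more of these steps. This step's own sum, 88.9 kcal/mol, misses its barrier at B3LYP-D3(BJ)/def2-SVP by 0.1 kcal/mol: within the allowance; with nothing added the two barriers lie 0.3 kcal/mol apart; this step is itself among the 52 steps counted.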